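What has to be made and what broken in `c1(C(=O)Nc2ccc(F)cc2)n[nH][c:9]c1N(C(=O)C)C[CH:6]=[CH2:4]>>CC(N1C[C@H:6]([c:9]2c1c(C(=O)Nc1ccc(cc1)F)n[nH]2)[CH2:4])=O`? Reading the two sides atom by atom, C6-C9 is the one new bond, and no bond breaks as drawn. C4-C6 is a double bond in the reactant and becomes a single bond in the product. The step is a closure of a five-membered ring by an aryl radical onto an allyl group.

A sceptic asks next what sits on these atoms. C9 is a ring carbon with an open valence, joined to the ring nitrogen that bears hydrogen and to the ring carbon that bears the acetylated nitrogen. C6 is the inner carbon of the allyl group, with one hydrogen, joined to C4 and to the methylene on that same nitrogen. C4 is the terminal methylene carbon, and in the product it is the atom with the open valence.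

What has to be known now? How close are C6 and C9 at the saddle point, and how much has C4-C6 stretched there? The calculation places a C6-C9 distance of 2.25 Å at the saddle, beside a C4-C6 distance of 1.35 Å at the saddle point. To judge that stretch, the other two structures are needed, and they carry a C4-C6 distance of 1.32 Å at the path's reactant end and a C4-C6 distance of 1.48 Å in the path's last minimum. What does the finished ring bond measure? It shows C6-C9 at 1.50 Å at the path's product end.

What remains to be known is the energy. For the energies, gas-phase electronic energy is meant, counted from the reactant-side minimum. The source of both energies and geometries is a neural network potential, OrbMol v2. How large is the barrier? This step has a barrier that comes to 4.5 kcal/mol. And where does the step finish? It comes out with a reaction energy of -29.2 kcal/mol between the minima at either end. The path started from a single initial conformer. The potential was fitted to ωB97M-V with def2-TZVPD.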